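Look at what is drawn before you think about energies. You have two ketenes, `O=[C:6]=[CH:4]Cl` and `O=[C:6]=[CH:4]F`, and one aldehyde, `COC([CH:1]=[O:7])OC`. What differs? Only the halogen: chlorine in the chloro member, fluorine in the fluoro member. It sits on C4, the end carbon of the ketene, and C4 is an atom that takes on a new bond to the aldehyde carbon C1. Right next to C4 stands C6, the central ketene carbon, which takes on the aldehyde oxygen O7. C1 carries the carbon with the two methoxy groups, in both members alike. Two bonds form, C4-C1 and C6-O7. Each product, `COC(OC)[C@H]1OC(=O)[C@H]1Cl` and `COC(OC)[C@@H]1OC(=O)[C@@H]1F`, is drawn with a four-membered ring.

What would you expect the halogen to do? The forecaster reasoned that fluorine would pull strongly on C4 and leave that end a less willing nucleophile. It thought that fluorine would also act as a pi donor and push electron density toward C6 and the carbonyl oxygen, and that this would dampen the electrophilicity of C6. Chlorine was thought to be a weaker pi donor with polarisable lone pairs that could stabilise partial charges better. The forecaster argued that the electronic difference should dominate. It concluded that the chloro member should have the lower barrier, and it guessed a size for the gap as well.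

Barriers are counted from the separated molecules; unless something else is named they are given in electronic energy, in the gas phase, at ωB97M-V/def2-TZVP//B3LYP-D3(BJ)/def2-SVP. On the order of the two members, the blind forecast that the chloro member would have the lower barrier does not hold: the barrier in electronic energy above the separated molecules at ωB97M-V/def2-TZVP//B3LYP-D3(BJ)/def2-SVP in the gas phase for the chloro member, 17.9 kcal/mol, is higher than that for the fluoro member, 11.4 kcal/mol. The blind forecast of 2.5 kcal/mol for the gap by which the chloro member would lie below the other, both barriers taken in electronic energy above the separated molecules at ωB97M-V/def2-TZVP//B3LYP-D3(BJ)/def2-SVP in the gas phase, came out 9.0 kcal/mol too large. In the calculation, the barrier in electronic energy above the separated molecules at ωB97M-V/def2-TZVP//B3LYP-D3(BJ)/def2-SVP in the gas phase of the chloro member lies 6.5 kcal/mol above that of the fluoro member.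

What do you find when you open up each transition state? Charges are IAO charges and bond orders are Wiberg bond orders in the IAO basis, at B3LYP-D3(BJ)/def2-SVP. The transition state is early in both members. The two members are about the same in the mean share of their change in bond order that the two forming bonds have made and the charge on C1, all at the transition state. Keep your eye on what differs.

Begin where the change was made, at C4, the carbon that holds the halogen: the charge on C4 at the transition state of the chloro member, -0.32 e, is more negative than that at the transition state of the fluoro member, -0.03 e. How evenly do the forming bonds C4-C1 and C6-O7 move? The synchronicity at the transition state of the chloro member, 0.98, is larger than that at the transition state of the fluoro member, 0.82. Bond by bond, C6-O7 and C4-C1 are about equally far along at the transition state of the chloro member. Turn now to the aldehyde oxygen: the charge on O7 at the transition state of the fluoro member, -0.39 e, is more positive than that at the transition state of the chloro member, -0.42 e. Where does the step end? The reaction energy in electronic energy between the separate, relaxed molecules of the two sides at ωB97M-V/def2-TZVP//B3LYP-D3(BJ)/def2-SVP in the gas phase for the fluoro member, -47.4 kcal/mol, is lower than that for the chloro member, -40.3 kcal/mol. One reacting atom remains, the central ketene carbon: the charge on C6 at the transition state of the fluoro member, 0.41 e, is more negative than that at the transition state of the chloro member, 0.46 e.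

Does the barrier go along with the charge on C6 at the transition state?

In this pair the lower barrier in electronic energy above the separated molecules at ωB97M-V/def2-TZVP//B3LYP-D3(BJ)/def2-SVP in the gas phase goes with the less positive charge on C6 at the transition state.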